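A: In `CO[C@:1]12C(C)(C)[C@H](OC(C)=O)[C@H:5]([N:8]=[N:6]1)[N:4]=[N:7]2`, C1 carries a methoxy group and has a carbon neighbour with two methyl groups. C5 carries one hydrogen, and its carbon neighbour holds an acetoxy group and a hydrogen.

B: And what links C1 to C5?

A: Three bridges of two atoms each: N6 and N8 joined by a double bond, N7 and N4 joined by a double bond, and those two carbons.

B: Which way does it open?

A: As drawn, the step is `CO[C@:1]12C(C)(C)[C@H](OC(C)=O)[C@H:5]([N:8]=[N:6]1)[N:4]=[N:7]2>>CO[C:1]1=[N:6][N:8]=[CH:5][C@@H](OC(C)=O)C1(C)C.[N:4]#[N:7]`. C1-N7 and N4-C5 break, and N4 and N7 leave as `N#N`. In the ring that stays, C1-N6 rises to a double bond, C5-N8 rises to a double bond, and N8-N6 drops to a single bond. That leaves `COC1=NN=C[C@@H](OC(C)=O)C1(C)C`, a six-membered ring. The step drawn here, read from left to right, is a retro-Diels-Alder loss of dinitrogen from the bridged adduct of an azine and an alkene or allene.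

B: How high is the saddle point on the way there? And does "the barrier" of this saddle point name one number, or several?

A: We need a convention before any energy. Unless something else is named, barriers are counted from the reactant at its lowest located minimum and given in electronic energy, in the gas phase, at ωB97M-V/def2-TZVP//B3LYP-D3(BJ)/def2-SVP.

B: So what stands at the top?

A: The climb comes out as a barrier of 9.4 kcal/mol at ωB97M-V/def2-TZVP//B3LYP-D3(BJ)/def2-SVP in the gas phase, in electronic energy, above the reactant at its lowest located minimum.

B: This is one molecule, with no partner to separate from. What about the minimum at the reactant end of the path as a starting point?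

A: That count comes with a barrier of 9.4 kcal/mol at ωB97M-V/def2-TZVP//B3LYP-D3(BJ)/def2-SVP in the gas phase, in electronic energy, above the minimum at the reactant end of the path.

B: Now hold the structures and change the method. What do the other levels give?

A: Keeping the structures of the saddle point and of the minima on both sides as B3LYP-D3(BJ)/def2-SVP gave them, the barrier in electronic energy above the reactant at its lowest located minimum in the gas phase is 6.3 kcal/mol at B3LYP-D3(BJ)/def2-SVP, 8.4 kcal/mol at M06-2X/6-311+G(d,p), 9.3 kcal/mol at ωB97X-D/6-311+G(d,p) and 9.4 kcal/mol at ωB97M-V/def2-TZVP.

B: And each shift against the level that made the geometries?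

A: Take the two shifts one at a time. With B3LYP-D3(BJ)/def2-SVP as the reference, M06-2X/6-311+G(d,p)//B3LYP-D3(BJ)/def2-SVP gives a barrier, counted from the reactant at its lowest located minimum, that is 2.1 kcal/mol higher, in electronic energy in the gas phase. With B3LYP-D3(BJ)/def2-SVP as the reference, ωB97X-D/6-311+G(d,p)//B3LYP-D3(BJ)/def2-SVP gives a barrier, counted from the reactant at its lowest located minimum, that is 3.0 kcal/mol higher, in electronic energy in the gas phase.

B: What does a surrounding continuum do to the barrier?

A: Acetonitrile comes in two models. The barrier, counted from the reactant at its lowest located minimum, moves by 0.2 kcal/mol on the way from the gas phase into a conductor-like polarizable continuum model of acetonitrile, at B3LYP-D3(BJ)/def2-SVP, in electronic energy: the two values count as about the same. The barrier, counted from the reactant at its lowest located minimum, moves by 0.3 kcal/mol on the way from the gas phase into the SMD (solvation model based on density) continuum model of acetonitrile, at B3LYP-D3(BJ)/def2-SVP, in electronic energy: the two values count as about the same.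

B: And toluene?

A: It comes in two models as well. The barrier, counted from the reactant at its lowest located minimum, moves by 0.1 kcal/mol on the way from the gas phase into a conductor-like polarizable continuum model of toluene, at B3LYP-D3(BJ)/def2-SVP, in electronic energy: the two values count as about the same. The barrier, counted from the reactant at its lowest located minimum, moves by 0.2 kcal/mol on the way from the gas phase into the SMD (solvation model based on density) continuum model of toluene, at B3LYP-D3(BJ)/def2-SVP, in electronic energy: the two values count as about the same.

B: Where does the step lead?

A: The calculation arrives at a reaction energy of -43.7 kcal/mol at B3LYP-D3(BJ)/def2-SVP in the gas phase, in electronic energy, between the minima at the two ends of the path. It also reports a reaction energy of -45.2 kcal/mol at ωB97M-V/def2-TZVP//B3LYP-D3(BJ)/def2-SVP in the gas phase, in electronic energy, between the minima at the two ends of the path.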